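Question: which bonds have to be made and broken in `CC[CH2:2][C:5](C)(C)[N+:4](=[O:3])[O-:1]>>CC[CH:2]=[C:5](C)C.[N:4](=[O:3])[OH:1]`, and what barrier does this step have in two kinds of calculation?

As drawn, from left to right, this step is a five-centre loss of nitrous acid from a nitroalkane.

The bond to be made is H2-O1, and the two bonds to be broken are H2-C2 and C5-N4. The reactant `CC[CH2:2][C:5](C)(C)[N+:4](=[O:3])[O-:1]` is a saturated open chain that carries one nitro group. The nitrogen of that group, N4, has a formal positive charge and holds two oxygens: O3 by a double bond and O1 by a single bond. O1 has a formal negative charge. The two formal charges cancel, so the reactant is neutral overall.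

N4 is attached to C5, a carbon with four neighbours: two methyl groups, C2 and N4. C5 bears no hydrogen of its own. C2, its neighbour in the chain, is a methylene carbon: it holds two hydrogens, one of them H2, and an ethyl group besides C5. H2 is the hydrogen that changes partner, from C2 to O1, an oxygen of the nitro group on the adjacent carbon. Along the bonds of the reactant, H2 is joined to O1 through C2, C5 and N4.

The product side holds two molecules, the alkene `CC[CH:2]=[C:5](C)C` and `[O:3]=[N:4][OH:1]`. C2-C5 rises to a double bond. C2 now bears one hydrogen and the ethyl group, and C5 bears the two methyl groups. In the second molecule, N4 and O1 are neutral as drawn, O1 now bears the former H2, and N4 keeps its double bond to O3.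

Geometries from B3LYP-D3(BJ)/def2-SVP; on them electronic energies in the gas phase, barriers from the reactant at its lowest located minimum. 48.1 kcal/mol at M06-2X/def2-TZVP, 46.3 kcal/mol at ωB97M-V/def2-TZVP: this step's barrier moves by -1.8 kcal/mol between the two. Of its class 37 steps are computed alike: for them that move has a median of -1.5 kcal/mol, and eight of ten lie between -1.8 kcal/mol and -1.2 kcal/mol: this step lies at the lower edge of that span. What to allow for on a next step of this class computed alike: 0.3 kcal/mol around the barrier at M06-2X/def2-TZVP with the class's median added, as in eight of ten or more of these steps. For this step too the sum came within the allowance: 46.6 kcal/mol, 0.3 kcal/mol from its barrier at ωB97M-V/def2-TZVP; without the median added the miss is 1.8 kcal/mol; this step is itself among the 37 steps counted.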